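`C[S@@:8](=O)[O:6][CH2:4][C:1](OC(F)(F)F)=[CH2:9]`

A trifluoromethoxy group sits on C1, the middle carbon of the allyl unit, while a methyl group and a doubly bonded oxygen sit on the sulfur S8, in `C[S@@:8](=O)[O:6][CH2:4][C:1](OC(F)(F)F)=[CH2:9]>>C[S@:8](=O)([CH2:9][C:1](OC(F)(F)F)=[CH2:4])=[O:6]`. The step drawn here, read from left to right, is a [2,3] rearrangement of an allyl sulfinate to an allyl sulfone. The molecule on the left is a sulfinate ester: S8 also holds the singly bonded O6, and O6 is tied to the methylene carbon C4. C4 is joined to C1, and C1 carries a double bond to the terminal methylene carbon C9. The molecule on the right is the sulfone, whose sulfur S8 bears two doubly bonded oxygens. Between these two structures, the C4-O6 bond breaks and the C9-S8 bond forms. O6-S8 rises to a double bond. C1-C4 also rises to a double bond, and C9-C1 drops to a single bond, leaving C4 as the terminal methylene carbon of the sulfone. At the saddle point, S8, O6, C4, C1 and C9 form a ring of five atoms. Every structure stays as optimised in the gas phase; a solvent model changes the energy alone; each barrier stands above the reactant at its lowest located minimum; barriers are told in electronic energy, at B3LYP-D3(BJ)/def2-SVP. In the gas phase this step's barrier is 36.9 kcal/mol; in a conductor-like polarizable continuum model of toluene it is 35.0 kcal/mol, a shift of -1.9 kcal/mol with the change of medium. Among the steps counted for the class, 96 in all, the median shift of the barrier is -1.7 kcal/mol; eight of ten lie between -2.4 kcal/mol and -1.4 kcal/mol; this step is one of the counted; it lies within that span. For a further step that belongs to this class, take 1.7 kcal/mol off its barrier in the gas phase to estimate the one in the conductor-like model of toluene, the margin being 0.7 kcal/mol (so far does the span reach from its median); the margin is as wide as the shift scatters in the class and says nothing of a model's accuracy. On the present step 36.9 kcal/mol less 1.7 kcal/mol comes out at 35.2 kcal/mol; in the conductor-like model of toluene the calculation finds 35.0 kcal/mol; the two lie 0.2 kcal/mol apart, inside the margin; the barrier in the gas phase, left as it is, lies 1.9 kcal/mol from the value computed in the conductor-like model of toluene.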